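Student: What happens to the bonds of `C[c:4]1[n:7][nH][c:6](O)[c:2]1C` when it closes to `CC1=C(C)C2(O)NN12`, and how high is the climb?

Tutor: Start with what the drawing shows. The reactant is a five-membered ring of three carbons and two nitrogens. C6 carries the hydroxyl group and sits between C2 and the nitrogen that bears a hydrogen. C2 and C4 each carry a methyl group. N7 has no substituent and lies between C4 and that same nitrogen. With labels the step is `C[c:4]1[n:7][nH][c:6](O)[c:2]1C>>C[C:4]1=[C:2](C)[C:6]2(O)N[N:7]12`. C6 and N7 are not neighbours in the reactant, and C6-N7 forms across the ring. That gives a three-membered ring of C6, N7 and the hydrogen-bearing nitrogen, joined along C6-N7 to a four-membered ring of C4, C2, C6 and N7. As drawn, C4-C2 rises to a double bond, and C4-N7 drops to a single bond. C6 ends with four single bonds. No bond breaks.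

What would one expect from the structures alone? The forecaster reasoned that the delocalised ring system would be given up entirely and that two small fused rings would take its place. The forecaster thought that the methyl groups and the hydroxyl group would help hardly at all. It reasoned that the product should therefore lie very high and that the barrier should exceed that cost by only a small margin. The forecaster inferred that so unfavourable a step should have a late transition state, with the new bond close to its final length. The forecaster pictured one continuous motion, so the path would run in one stage.

Now follow the path. Two conventions apply throughout: energies are given in electronic energy at B3LYP-D3(BJ)/def2-SVP in the gas phase, unless something else is named, and a barrier is counted from the minimum at the reactant end of the path, and the bond orders are of Wiberg's kind, in the IAO basis. The thing to watch is the distance between the hydroxyl-bearing carbon and the bare nitrogen. On the reactant side of the top, at 27% of the stretch of the path in which the bonds change the electronic energy at B3LYP-D3(BJ)/def2-SVP in the gas phase is 93.1 kcal/mol above the minimum at the reactant end of the path, with C6-N7 at 1.88 Å (bond order 0.38). As for the top itself, the transition state comes at 36% of the stretch of the path in which the bonds change. Look next at the same contact on the product side, where at 78% of the stretch of the path in which the bonds change the electronic energy at B3LYP-D3(BJ)/def2-SVP in the gas phase is 86.4 kcal/mol above the minimum at the reactant end of the path, with C6-N7 at 1.61 Å (bond order 0.78).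

How high is the summit? The calculation gives a 93.6 kcal/mol barrier in electronic energy above the minimum at the reactant end of the path at B3LYP-D3(BJ)/def2-SVP in the gas phase. Beside it stands an 88.3 kcal/mol barrier in electronic energy above the minimum at the reactant end of the path at ωB97M-V/def2-TZVP//B3LYP-D3(BJ)/def2-SVP in the gas phase. On the height, the blind forecast of 75.0 kcal/mol for the barrier in electronic energy above the minimum at the reactant end of the path at B3LYP-D3(BJ)/def2-SVP in the gas phase came out 18.6 kcal/mol too low. On the place of the summit, the blind forecast that the transition state would be late does not hold: judged by how far the bond changes have come, the transition state is central. On the course of the path, the forecast that the path would run in one stage holds: along the path the bonds change in one stage.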